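`COc1ccc(/[C:2](=[CH:4]/[CH:1]=[N:7]/C)[CH3:3])cc1>>COc1ccc([C:2](/[CH:4]=[CH:1]\[NH:7]C)=[CH2:3])cc1`

`C/[N:7]=[CH:1]/[CH:4]=[C:2](/[N+](=O)[O-])[CH3:3]>>C[NH:7]/[CH:1]=[CH:4]\[C:2]([N+](=O)[O-])=[CH2:3]`

Taken from left to right as drawn, each of the two reactions is a [1,5] sigmatropic shift of hydrogen from a methyl group, cis to the imine carbon and facing the lone pair of nitrogen, to the nitrogen of a 1-azadiene, giving a dienamine.

Trade the 4-methoxyphenyl group on C2 for a nitro group and you have the one change between the two structures. Everything else in the 4-methoxyphenyl member and the nitro member is drawn alike, so a single reading of the atoms serves for both. On the left-hand side, N7 carries a methyl group and is double-bonded to C1. C1 is joined to C4, C4 is double-bonded to C2, and C2 carries the methyl carbon C3, which holds H3. On the right-hand side, N7 bears the former H3 and C3 is a methylene end. Two bonds to hydrogen are at stake: H3-N7 is the new bond, and H3-C3 is lost. C3-C2 rises to a double bond, and so does C4-C1. C2-C4 drops to a single bond, and so does C1-N7. The changed group stands on C2 on both sides, attached through a ring carbon in the 4-methoxyphenyl member and through the nitrogen of the nitro group in the nitro member. C2 is itself an atom whose bonds change. C3 is its neighbour, and N7 lies three bonds from it. The methoxy oxygen sits further off, on the ring position opposite the carbon attached to C2.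

The four reaction energies are electronic energies, computed at B3LYP-D3(BJ)/def2-SVP; a difference of 1.0 kcal/mol or less is too close to call; above that, the lower reaction energy is the more negative or less positive one; reactants and products keep their gas-phase structures, and the solvent model is applied to these in a single-point calculation; for both members the reaction energy is taken between the reactant and the product, each at its lowest located minimum, right-hand side less left-hand side.

For the reaction energy in the gas phase the calculation returns 2.8 kcal/mol for the 4-methoxyphenyl member and 2.7 kcal/mol for the nitro member: a difference of 0.1 kcal/mol, too close to call.

The 4-methoxyphenyl member's reaction energy in a conductor-like polarizable continuum model of acetonitrile amounts to 2.4 kcal/mol, the nitro member's to 4.3 kcal/mol: a difference of 1.9 kcal/mol, and the 4-methoxyphenyl member lies lower.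

The difference, the nitro member's reaction energy less the 4-methoxyphenyl member's, is itself a reaction energy: that of a formal exchange, the nitro member's reaction run forwards and the 4-methoxyphenyl member's run backwards.

Between the gas phase and the conductor-like model of acetonitrile the shifts in reaction energy are -0.4 kcal/mol for the 4-methoxyphenyl member, +1.6 kcal/mol for the nitro member; the difference was -0.1 kcal/mol and becomes +1.9 kcal/mol: a change of 2.0 kcal/mol.

From 120 reactions of this class 146 pairs were formed and counted: the median shift of a reaction energy is 0.7 kcal/mol in size, the median change of a difference 0.9 kcal/mol; eight in ten differences change by 1.9 kcal/mol or less; for the 95 pairs that can be ranked in the gas phase, the ranking in the conductor-like model of acetonitrile is the same in 87, reversed in none and too close to call in 8; this pair was itself counted for the class.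

On a further pair from this class, the difference in the gas phase is kept as the estimate in the conductor-like model of acetonitrile, with 1.9 kcal/mol either way covering eight cases out of ten; of the 95 ranked pairs the ranking survives in 87; in this class one reaction energy alone shifts no more than a difference changes: 0.7 kcal/mol against 0.9 kcal/mol in the median; the counts compare one setting with the other and give no verdict on the continuum model.

The rule, applied to this pair, misses by 2.0 kcal/mol, outside the 1.9 kcal/mol allowed; the call is too close in the gas phase; in the conductor-like model of acetonitrile the lower reaction energy belongs to the 4-methoxyphenyl member.

How often such an estimate holds was counted on some computed cases of the class; for further cases it may hold less often.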